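`[CH2:3]=[N+:6]=[N-:2].COC(=O)c1ccc([C:7]#[CH:1])cc1`

How high is the barrier of this step, and how far does that number differ from one level of theory to another?

The bonds change in a ring of five atoms at the saddle point, C3, N6, N2, C1 and C7, and the reaction that builds it is drawn as `[CH2:3]=[N+:6]=[N-:2].COC(=O)c1ccc([C:7]#[CH:1])cc1>>COC(=O)c1ccc([C:7]2=[CH:1][N:2]=[N:6][CH2:3]2)cc1`. As drawn, from left to right, this step is a 1,3-dipolar cycloaddition of a diazo compound to an alkyne.

C3 is the methylene end of the diazo compound. It is bonded to N6, and N6 is bonded to the terminal N2. On the other partner, C1 is the terminal carbon of the triple bond and C7 is the carbon that carries the benzene ring, with the methyl ester group para to it. Two bonds form: C3-C7 and N2-C1. C3-N6 drops to a single bond, and C7-C1 drops to a double bond. In the product, C3 and C1 are joined through C7 on one side and through N6 and N2 on the other, so a ring closes.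

The saddle point and the minima on both sides were optimised at B3LYP-D3(BJ)/def2-SVP. The levels ωB97M-V/def2-TZVP and ωB97X-D/def2-TZVP are single points on those geometries. What does going to each of these levels do to the barrier, how high is the barrier at each, and what becomes of the reaction energy?

The level is B3LYP-D3(BJ)/def2-SVP in the gas phase, the energies are given in electronic energy and a barrier is counted from the separated molecules, unless something else is named. The shifts come now, with ωB97M-V/def2-TZVP taken up ahead of ωB97X-D/def2-TZVP. In electronic energy in the gas phase, the change from B3LYP-D3(BJ)/def2-SVP to ωB97M-V/def2-TZVP//B3LYP-D3(BJ)/def2-SVP raises the barrier, counted from the separated molecules, by 2.8 kcal/mol. For the other single-point level, in electronic energy in the gas phase, the change from B3LYP-D3(BJ)/def2-SVP to ωB97X-D/def2-TZVP//B3LYP-D3(BJ)/def2-SVP raises the barrier, counted from the separated molecules, by 4.8 kcal/mol. As for the barriers themselves, keeping the structures of the saddle point and of the minima on both sides as B3LYP-D3(BJ)/def2-SVP gave them, the barrier in electronic energy above the separated molecules in the gas phase is 14.3 kcal/mol at B3LYP-D3(BJ)/def2-SVP, 17.1 kcal/mol at ωB97M-V/def2-TZVP and 19.1 kcal/mol at ωB97X-D/def2-TZVP.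

The energy of the whole step remains to be stated. The step as drawn carries a reaction energy of -55.0 kcal/mol at B3LYP-D3(BJ)/def2-SVP in the gas phase, in electronic energy, between the separate, relaxed molecules of the two sides. The first single point gives a reaction energy of -56.5 kcal/mol at ωB97M-V/def2-TZVP//B3LYP-D3(BJ)/def2-SVP in the gas phase, in electronic energy, between the separate, relaxed molecules of the two sides. The second gives a reaction energy of -55.8 kcal/mol at ωB97X-D/def2-TZVP//B3LYP-D3(BJ)/def2-SVP in the gas phase, in electronic energy, between the separate, relaxed molecules of the two sides.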